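3,5-difluorophenyl member: `[CH3:1][OH:6].Fc1cc(F)cc([C:5](C(F)F)=[O:8])c1>>[CH2:1]=[O:6].Fc1cc(F)cc([C@@H:5](C(F)F)[OH:8])c1`

Cyclopentyl member: `[CH3:1][OH:6].FC(F)[C:5](C1CCCC1)=[O:8]>>[CH2:1]=[O:6].FC(F)[C@@H:5](C1CCCC1)[OH:8]`

One class holds both reactions shown: taken from left to right as drawn, either one is an uncatalysed transfer of two hydrogens from an alcohol to a carbonyl group.

Shared part: in the 3,5-difluorophenyl member and the cyclopentyl member alike, methanol stands on the left and formaldehyde on the right. The second molecule on the left is in each case a ketone whose carbonyl carbon C5 carries a difluoromethyl group. The second molecule on the right is the alcohol made from that ketone, with the former H1 on C5 and the former H6 on O8.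

Bond bookkeeping, once for both: the right-hand side has H1-C5 and H6-O8, two bonds absent on the left. Gone from the left-hand side are H1-C1 and O6-H6. H1 has changed from one carbon to another, H6 from one oxygen to another. C1-O6 rises to a double bond, and C5-O8 drops to a single bond.

The one changed group: the 3,5-difluorophenyl member has a six-membered benzene ring on C5, with a fluorine on ring positions three and five, counted from the ring carbon bonded to C5. The cyclopentyl member has a saturated five-membered ring there, also joined through one ring carbon. On both sides of each reaction, the group sits directly on C5, an atom whose bonds change. Its ring atoms beyond that joining carbon, and the two fluorines, lie further off.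

For both members the reaction energy is taken between the separate, relaxed molecules of the two sides, right-hand side less left-hand side; only the level changes; the reaction energies stay electronic and in the gas phase; structures are not part of the comparison: reactants and products are those optimised at B3LYP-D3(BJ)/def2-SVP for both levels; which member has the lower, that is the more negative, reaction energy is said only for differences above 1.0 kcal/mol.

At M06-2X/def2-TZVP, 1.9 kcal/mol is computed as the reaction energy of the 3,5-difluorophenyl member, 2.9 kcal/mol as that of the cyclopentyl member, 1.0 kcal/mol from each other: no lower member is named.

At ωB97M-V/def2-TZVP the reaction energy of the 3,5-difluorophenyl member is 1.9 kcal/mol and that of the cyclopentyl member 3.1 kcal/mol; the difference comes to 1.2 kcal/mol, and the lower value belongs to the 3,5-difluorophenyl member.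

On paper, the cyclopentyl member's reaction forwards and the 3,5-difluorophenyl member's backwards add up to an exchange, whose energy is the cyclopentyl member's reaction energy less the 3,5-difluorophenyl member's.

Between M06-2X/def2-TZVP and ωB97M-V/def2-TZVP the shifts in reaction energy are 0.0 kcal/mol for the 3,5-difluorophenyl member, +0.2 kcal/mol for the cyclopentyl member: the difference goes from +1.0 kcal/mol to +1.2 kcal/mol, a change of 0.2 kcal/mol.

For 249 counted pairs from 225 reactions of the class, a reaction energy shifts by 0.2 kcal/mol in the median, a difference by 0.2 kcal/mol (sizes only); eight in ten differences change by 0.4 kcal/mol at most; a lower member is named at M06-2X/def2-TZVP in 154 pairs; at ωB97M-V/def2-TZVP that member stays lower in 150, gives way in none, and the call is too close in 4; the pairs counted for the class include this pair.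

Given a further pair from this class, the difference at M06-2X/def2-TZVP serves as the estimate at ωB97M-V/def2-TZVP, to within 0.4 kcal/mol eight times out of ten; in 150 of the 154 ranked pairs the lower member stays the same; single reaction energies are shifted no more than differences in this class: 0.2 kcal/mol against 0.2 kcal/mol in the median; what is measured is the change of level, not the error of either level.

Carried over unchanged, this pair's difference would be off by 0.2 kcal/mol, within the 0.4 kcal/mol allowed; and a ranking is possible at ωB97M-V/def2-TZVP (the 3,5-difluorophenyl member lower) but not at M06-2X/def2-TZVP.

How often such an estimate holds was counted on some computed cases of the class; for further cases it may hold less often.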